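The forecaster saw the structures, the bonds that change, the level, the medium and what was asked; it saw no number of the calculation. The step it faced is drawn as `c1(-c2c(cc(cc2F)F)F)c(nc2c(c1NC(C)(C)C)[n:2]ccn2)F.N(C)C([CH2:7][Cl:1])=O>>C(=O)([CH2:7][n+:2]1ccnc2nc(F)c(-c3c(F)cc(cc3F)F)c(NC(C)(C)C)c12)NC.[Cl-:1]`. The drawing shows a halide displacement at carbon by the ring nitrogen of a pyridine-type heteroarene. In the drawing, N2 is a ring nitrogen of the substrate and C7 is the methylene carbon of the chloroacetamide. N2-C7 forms and C7-Cl1 breaks, and two neutral molecules give a cation and chloride.

The forecaster reasoned that charge would separate between the partners, with only the attraction within the pair to stabilise it. It expected the amide carbonyl next to C7 to activate that carbon. The forecaster thought that an amide or amino hydrogen might lean toward the departing chloride and ease the barrier as well. Against this, N2 was expected to be a weak nucleophile in an electron-poor fused ring system. The neighbouring tert-butylamino group should also cost some energy on approach. The forecaster assumed that the two partners would be held firmly together before reaction, and it reasoned that this would add to the barrier. It concluded that activation and poor nucleophilicity would roughly cancel. The forecaster reasoned that the need to separate charge would drive the chloride out, so C7-Cl1 should be stretched beyond its normal length. N2-C7 should be longer than its final bond and substantially developed.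

The measure is gas-phase electronic energy, from the two partners' complex, save where noted. Both energies and geometries come from OrbMol v2, which is a neural network potential. GFN2-xTB yielded both the charges and the Wiberg bond orders.

The first calculated quantity is the height of the step. The computation shows a barrier that comes to 42.2 kcal/mol. The blind forecast of 29.0 kcal/mol for the barrier came out 13.2 kcal/mol too low. The barrier is that of a single starting conformer.

Next comes the arrangement at the reacting carbon, where the optimised structure shows N2-C7-Cl1 at 173° in the transition structure. Between the two partners, the substrate has given up charge at the saddle point, and the chloroacetamide has taken up charge at the saddle point.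

On the nitrogen side the calculation returns N2-C7 with a bond order of 0.47 at the saddle and N2-C7 at 1.89 Å in the transition state. The guess of 1.95 Å for N2-C7 turned out 0.06 Å too long. Next comes N2-C7 at 1.49 Å at the path's end.

The chlorine side comes with a C7-Cl1 separation of 1.79 Å in the path's first minimum. Next to that stand C7-Cl1 with a bond order of 0.38 at the saddle and C7-Cl1 at 2.42 Å at the saddle point. The forecast of 2.40 Å for C7-Cl1 proved 0.02 Å too short. The potential was fitted to ωB97M-V/def2-TZVPD.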